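`C[CH2:6][OH:1].COC(=O)OC[C:4](C)=[O:9]>>C[CH:6]=[O:1].COC(=O)OC[C@H:4](C)[OH:9]`

`C[CH2:6][OH:1].C[C:4](COC(F)(F)F)=[O:9]>>C[CH:6]=[O:1].C[C@@H:4](COC(F)(F)F)[OH:9]`

The two reactions drawn here belong to one class: read from left to right, each is an uncatalysed transfer of two hydrogens from an alcohol to a carbonyl group.

The single change between the two structures lies on the ketone: the methoxycarbonyloxy member carries a methoxycarbonyloxy group where the trifluoromethoxy member carries a trifluoromethoxy group. Ethanol is the alcohol in each, with O1 bearing H1 and C6 bearing H6. In the ketone, the carbonyl carbon C4, double-bonded to O9, holds a methyl group on one side and a methylene group on the other. The varied group hangs from that methylene through an oxygen atom. It stands neither on a reacting atom nor next to one: the methylene carbon lies between its oxygen and C4. In the methoxycarbonyloxy member that oxygen leads on to a carbonyl carbon bearing a methoxy group; in the trifluoromethoxy member it leads on to a carbon with three fluorines. In both reactions two bonds form, H6-C4 and H1-O9, and two break, H6-C6 and O1-H1. C6-O1 rises to a double bond and C4-O9 drops to a single bond. The products are acetaldehyde and a secondary alcohol: C4 now bears the former H6 and a hydroxyl group made of O9 and the former H1, and it is drawn as a stereocentre, with the varied group in place on the methylene.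

Every barrier below is computed at B3LYP-D3(BJ)/def2-SVP in the gas phase; which barrier is the lower is said only for gaps over 1.0 kcal/mol; either member's barrier starts from the separated molecules; one set of geometries, from B3LYP-D3(BJ)/def2-SVP, serves both kinds of energy, and the harmonic frequencies come from there too; 298.15 K and 1 atm, ideal gas, are the conditions of the free energies; the free energy, unlike the electronic energy, counts that two separate molecules give up free motion to reach one saddle point.

In electronic energy the calculation gives 20.1 kcal/mol for the methoxycarbonyloxy member and 19.5 kcal/mol for the trifluoromethoxy member; the gap, 0.6 kcal/mol, is too close to call.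

The methoxycarbonyloxy member's barrier stands at 29.7 kcal/mol and the trifluoromethoxy member's at 28.6 kcal/mol in free energy; the gap is 1.1 kcal/mol, and the lower barrier is the trifluoromethoxy member's.

From electronic energy to free energy the methoxycarbonyloxy member's barrier moves by +9.6 kcal/mol and the trifluoromethoxy member's by +9.1 kcal/mol; the gap between the two, counted as the trifluoromethoxy member's barrier less the methoxycarbonyloxy member's, changes from -0.6 kcal/mol to -1.1 kcal/mol, by 0.5 kcal/mol.

For the 250 pairs counted in this class, which 226 reactions make up, 9.8 kcal/mol is the median size of a barrier's move and 0.5 kcal/mol that of a gap's; eight of ten gaps move by 0.9 kcal/mol or less; 136 of the pairs have a gap that is called in electronic energy: in free energy the order is kept in 110 of these, turned round in none and too close to call in 26; the count takes in this pair too.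

Turning to a further pair of the class, the gap in free energy is estimated as the gap in electronic energy, plus or minus 0.9 kcal/mol in eight cases of ten; a barrier by itself moves by 9.8 kcal/mol in the median, at least twice as far as a gap (0.5 kcal/mol); none of these numbers says how accurate the harmonic treatment is.

This pair's own move of the gap, 0.5 kcal/mol, lies within the 0.9 kcal/mol that covers eight cases of ten; too close to call in electronic energy, the pair's order is called in free energy: the trifluoromethoxy member has the lower barrier.

How often such an estimate holds was counted on some computed cases of the class; for further cases it may hold less often.

Outside that comparison, on the same geometries, the more reliable ωB97M-V/def2-TZVP gives electronic barriers of 28.9 kcal/mol for the methoxycarbonyloxy member and 27.9 kcal/mol for the trifluoromethoxy member.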